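`CC(=O)[CH:4]=[N+:7]=[N-:3].FC(F)(F)[C:8]#[N:6]`

Each partner carries one substituent on its reacting carbon. In the diazo compound, C4 bears an acetyl group and one hydrogen and is doubly bonded to N7, which in turn is doubly bonded to the terminal N3. The three atoms C4, N7 and N3 thus form an open chain. In the nitrile, C8 bears a trifluoromethyl group and is triply bonded to N6. The nitrogens N7, N3 and N6 carry no substituent on either side of the reaction. The step as drawn is `CC(=O)[CH:4]=[N+:7]=[N-:3].FC(F)(F)[C:8]#[N:6]>>CC(=O)[C@H:4]1[N:7]=[N:3][N:6]=[C:8]1C(F)(F)F`.

The step drawn here, read from left to right, is a 1,3-dipolar cycloaddition of a diazo compound to a nitrile.

Two bonds form, C4-C8 and N3-N6, and they join the two ends of the chain to the two atoms of the nitrile's triple bond. C4-N7 drops to a single bond. C8-N6 is triple in the nitrile and double in the ring. N7-N3 is drawn double on both sides. The product holds a five-membered ring. In it, C4 and C8 are neighbours, the former bearing the acetyl group and its hydrogen, the latter the trifluoromethyl group. What the drawing leaves open is the energy of this change and the place of its highest point on the path.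

Throughout, barriers are counted from the complex of the two partners; unless something else is named they are given in electronic energy, in the gas phase, at B3LYP-D3(BJ)/def2-SVP, and the bond orders are of Wiberg's kind, in the IAO basis. In the calculation, the path runs in one stage. The atoms to watch are C4 and C8 on one side, N3 and N6 on the other. At 1% of the stretch of the path in which the bonds change the electronic energy at B3LYP-D3(BJ)/def2-SVP in the gas phase is 8.4 kcal/mol above the complex of the two partners, with C4-C8 at 2.58 Å (bond order 0.07), N3-N6 at 2.64 Å (0.04).

Where does the transition state lie? On the computed path, the transition state comes at 43% of the stretch of the path in which the bonds change. Judged by how far the bond changes have come at the transition state, 36% on average (under 40% early, over 60% late), the transition state is early; the per cent of the stretch says where it lies on the way, which is another measure.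

How high does the barrier come out? The calculation gives the step a barrier of 20.1 kcal/mol in electronic energy above the complex of the two partners at B3LYP-D3(BJ)/def2-SVP in the gas phase. Beside it stands a barrier of 21.9 kcal/mol in electronic energy above the complex of the two partners at ωB97M-V/def2-TZVP//B3LYP-D3(BJ)/def2-SVP in the gas phase.

At the transition state the reacting atoms form a ring of five atoms, and the shape is s-trans: the carbonyl group on C4 has its oxygen on the side of its bond to C4 away from the double bond C4-N7.

The next atoms to look at are again C4 and C8, then N3 and N6. At 49% of the stretch of the path in which the bonds change the electronic energy at B3LYP-D3(BJ)/def2-SVP in the gas phase is 19.5 kcal/mol above the complex of the two partners, with C4-C8 at 1.87 Å (bond order 0.56), N3-N6 at 2.25 Å (0.34).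

At 49% of that stretch the path is not yet at its end: the energy there lies 22.6 kcal/mol above the minimum at the product end of the path. The calculation gives a reaction energy in electronic energy between the minima at the two ends of the path at B3LYP-D3(BJ)/def2-SVP in the gas phase that comes to -3.1 kcal/mol.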